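How high is the barrier between these two molecules and their product? I write the reaction down: `c1(Cc2n(c([nH]c(=O)c2C(C)C)=O)COC[C:3]#[CH:7])ccccc1.[N:2](c1ccc(OC)cc1)=[N+:8]=[N-:9]>>[n:2]1(-c2ccc(OC)cc2)[cH:7][c:3](COCn2c(Cc3ccccc3)c(c(=O)[nH]c2=O)C(C)C)[n:9][n:8]1`. Read left to right, the step is a cycloaddition of an azide to a terminal alkyne that gives the 1,4-triazole.

I read the reacting atoms one at a time. In the substrate, C3 and C7 share a triple bond. C7 carries a hydrogen and nothing else. C3 carries a methylene group, which links through an ether oxygen and another methylene group to a ring with two carbonyl groups. That ring also bears a benzyl group and an isopropyl group. In the anisyl azide, N2, N8 and N9 make a chain. N2 carries the anisyl ring. N8 has the formal positive charge and N9 the formal negative one.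

Now the bonds. Two bonds form. C7-N2 forms, and it joins the carbon with the hydrogen to the nitrogen with the anisyl ring. C3-N9 forms, and it joins the substituted alkyne carbon to the terminal nitrogen. No bond breaks in the drawing. The product carries a five-membered ring.

I need a yardstick before I go on. GFN2-xTB provided charges and Wiberg bond orders. I have three questions. Do the two new bonds have equal lengths at the saddle point? How much bonding do C7-C3, N2-N8 and N8-N9 keep there? Which partner gives up charge? A neural network potential named OrbMol v2 supplied both energies and geometries. The potential imitates ωB97M-V/def2-TZVPD. A small network trained on similar steps at the potential's target DFT level corrected geometries and energies alike.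

I take the lengths. C7-N2 in the transition structure, 2.12 Å, and C3-N9, 2.13 Å, are about the same. I set the other picture beside them: C7-N2 measuring 1.35 Å at the path's end and C3-N9 measuring 1.36 Å at the product end of the path.

Next, the bond orders. At the saddle point the new bonds carry a bond order of 0.26 for C7-N2 in the transition structure and a bond order of 0.28 for C3-N9. Beside them stand a bond order of 2.57 for C7-C3, a bond order of 1.43 for N2-N8 and a bond order of 2.08 for N8-N9. I write those down and move on.

Now the charge. The substrate has given up electron density at the transition state, and the anisyl azide has taken up electron density at the transition state.

That leaves the energy, and my opening question. Counting starts at the separated molecules, in gas-phase electronic energy. The calculation yields an activation barrier of 17.4 kcal/mol. One thing remains for me to ask: where does the step end? My last entry is a -78.2 kcal/mol reaction energy between the separated, relaxed molecules of both sides. The path was followed from a single starting conformer.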